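`[RhH2+:6]<-1<-2(<-[CH:8](=[CH2:4]1)CC[C@]1(C)SC(NC(CC)=[O:7])=NN1C(=O)CC)(<-[P:1](C)(C)c1c(cccc1)[P:2]2(C)C)<-[OH:5]C`

The organic partner is a thiadiazoline ring whose quaternary carbon carries a methyl group and a chain ending in the alkene C8-C4, held side-on at rhodium Rh6 in this cationic dihydride: `[RhH2+:6]<-1<-2(<-[CH:8](=[CH2:4]1)CC[C@]1(C)SC(NC(CC)=[O:7])=NN1C(=O)CC)(<-[P:1](C)(C)c1c(cccc1)[P:2]2(C)C)<-[OH:5]C>>[RhH+:6]<-1(<-[OH:5]C)([C@@H:8]([CH3:4])CC[C@@]2(SC(NC(CC)=[O:7])=NN2C(CC)=O)C)<-[P:2](C)(C)c2ccccc2[P:1]1(C)C`. What happens here is a hydride shift from a cationic rhodium dihydride to the end carbon of a bound alkene. An arrow shows a ligand atom that lends electrons to the metal, and neighbouring carbons with arrows are held side-on as one unit. At the start Rh6 carries bis(dimethylphosphino)benzene and methanol. Besides H6, Rh6 carries a further hydride. O7 is the carbonyl oxygen of the propanamide on the ring, a propanoyl group sits on a ring nitrogen, and H5 is the hydroxyl hydrogen of the methanol. The source of structures and energies is OrbMol v2 (a neural network potential). One arrangement of the ligands was computed. This is one step of the cycle, from a complex taken as already formed. The alkene starts lined up with the bond from Rh6 to H6, so no turn is in the barrier.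

Working from the drawing, the type of step and a note on the start, with no number in hand, the forecaster saw a high-valent cationic centre under a tight, strongly donating chelate, and judged the alkene weakly held, as such a metal returns little electron density. H6 had only to slide onto the unsubstituted end carbon C4 while the metal tightened onto C8, and a hydridic hydrogen meeting electron-poor alkene carbons promised a small barrier. The forecaster placed the saddle early, as a weak side-on bond was giving way to a strong carbon-hydrogen bond, with H6 still clearly on the metal. The somewhat crowded secondary alkyl at C8 and an open site on the product metal seemed to limit the driving force. Even so, the forecaster reasoned that the remaining hydride, the methanol, O7 or an agostic contact could soften that unsaturation, and that the tether cost little, which left the step clearly downhill.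

OrbMol v2 was fitted to ωB97M-V/def2-TZVPD; a small network taught at that level on similar steps corrected the electronic energies. The whole is a singly charged cation, taken without a counterion. The zero is the first minimum, in gas-phase electronic energy. The calculation gives a 5.7 kcal/mol barrier. The path started from a single initial conformer. The forecast of 7.0 kcal/mol for the barrier lay 1.3 kcal/mol too high. The electronic energies include no zero-point energy, and a hydrogen moves in this step. The second minimum sits 1.7 kcal/mol above the first. The forecast of -13.0 kcal/mol for the end minus the start came out 14.7 kcal/mol too low.

Turning to the geometry, C4-H6 forms, and Rh6-H6 and Rh6-C4 pass into an agostic contact. Rh6-H6 is 1.58 Å in the first minimum, 1.63 Å in the transition state and 1.81 Å in the second minimum. The guess for Rh6-H6 in the transition state, 1.66 Å, came out 0.03 Å too long. The saddle-point length of C4-H6 is left out, as the method fixes it less well. C4-H6 is 1.20 Å in the second minimum. The drawing omits it, but at the end H6 and C4 are still held by Rh6, an agostic contact. In the first minimum Rh6-C4 is 2.27 Å, at the transition state 2.24 Å, in the second minimum 2.30 Å. In the first minimum C8-C4 is 1.37 Å, at the saddle point 1.42 Å, in the second minimum 1.49 Å. Rh6-C8 runs from 2.16 Å at the saddle to 2.07 Å in the second minimum. The angle C8-Rh6-H6 reads about 80° at the transition state, against about 105° in the first minimum and 71° in the second minimum. Across the chelate, in the first minimum Rh6-P1 is 2.36 Å, at the transition state 2.31 Å, in the second minimum 2.23 Å, while Rh6-P2 moves from 2.24 Å in the first minimum to 2.29 Å at the saddle and to 2.34 Å in the second minimum. Finally, the distance H5···O7 is 1.7 Å at all three points.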